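A: In `[N-:8]=[N+:6]=[CH:2][C:1](=[O:4])[CH2:5]Br` the carbonyl carbon C1 carries the oxygen O4, the bromomethyl group through C5, and C2. C5 holds two hydrogens and the bromine. C2 bears one hydrogen and the diazo group, with N6 bound to C2 and N8 at the end of the chain.

B: And what comes out?

A: `[N:8]#[N:6]`, made of N6 and N8, and `[O:4]=[C:1]=[CH:2][CH2:5]Br`. In the second product C5 hangs on C2, and C1 has only C2 and O4 as neighbours. The labelled reaction is `Br[CH2:5][C:1]([CH:2]=[N+:6]=[N-:8])=[O:4]>>[N:8]#[N:6].Br[CH2:5][CH:2]=[C:1]=[O:4]`.

B: Then the bromomethyl group has moved from C1 to C2, and the two nitrogens have left as one unit. Which bonds does that touch?

A: C5-C2 forms. C5-C1 breaks. C2-N6 breaks. C1-C2 rises to a double bond, and N6-N8 rises to a triple bond. The bromine stays on C5 from end to end. When we speak of these bonds, by bond order is meant the Wiberg bond order in the IAO basis, by charge the IAO charge.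

B: Three questions, then. Is this one climb or several? Where on the path does the transition state lie? And do the bonds change together or one after the other?

A: As for the shape of the climb, the path runs in one stage. For the energies, energies are given in electronic energy at B3LYP-D3(BJ)/def2-SVP in the gas phase, unless something else is named, and a barrier is counted from the minimum at the reactant end of the path.

B: Go to the top, then. What do the bonds around C5 and N6 look like there?

A: Look at the three distances and their bond orders. At 42% of the stretch of the path in which the bonds change the electronic energy at B3LYP-D3(BJ)/def2-SVP in the gas phase is 46.7 kcal/mol above the minimum at the reactant end of the path, with C5-C2 at 2.18 Å (bond order 0.19), C5-C1 at 1.61 Å (0.78), C2-N6 at 2.19 Å (0.21).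

B: Where does that place the top?

A: The transition state comes at 42% of the stretch of the path in which the bonds change, and judged by how far the bond changes have come, the transition state is central.

B: Which of the three bonds has come furthest by then?

A: C2-N6 is further along than C5-C2 at the transition state, and at the transition state, C2-N6 is further along than C5-C1. C5-C1 and C5-C2 are about equally far along at the transition state.

B: How high is the top?

A: The climb comes out as a barrier of 46.7 kcal/mol in electronic energy above the minimum at the reactant end of the path at B3LYP-D3(BJ)/def2-SVP in the gas phase. Beside it stands a barrier of 36.3 kcal/mol in electronic energy above the minimum at the reactant end of the path at ωB97M-V/def2-TZVP//B3LYP-D3(BJ)/def2-SVP in the gas phase.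

B: Now the far side of the top. What is there to watch?

A: Stay with C5 and its two carbon neighbours, and with N6, on the descent. At 76% of the stretch of the path in which the bonds change the electronic energy at B3LYP-D3(BJ)/def2-SVP in the gas phase is 26.0 kcal/mol above the minimum at the reactant end of the path, with C5-C2 at 1.82 Å (bond order 0.70), C5-C1 at 1.91 Å (0.28), C2-N6 at 2.62 Å (0.02).

B: That leaves the sequence. Where does the carbon-nitrogen bond have its mark on the path?

A: C2-N6 reaches half of its change at 19% of the stretch of the path in which the bonds change.

B: And how does it run against the two bonds at C5?

A: Along the path C5-C2 lags behind C2-N6, and along the path C2-N6 changes before C5-C1.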